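Let us begin with what the forecaster could see: the structures and the bonds that change, with no number from any calculation. You see the same thing now: `Fc1cc(F)cc(N2[CH2:6][CH:7]=[CH:5][CH2:8]2)c1>>Fc1cc(F)cc(-n2[cH:6][cH:7][cH:5][cH:8]2)c1.[H][H]`. Read the ring of the reactant with me. N, C6, C7, C5 and C8 make five members, and C7 and C5 share the double bond. C6 carries H6, C8 carries H8, and the nitrogen bears a phenyl ring with two fluorine atoms. The step drawn here, read from left to right, is a loss of dihydrogen from a five-membered ring (a 1,4-elimination across the ring). Which bonds are involved? H6-C6 and C8-H8 break, and H6-H8 forms.

What would you forecast from that? The forecaster reasoned that H6-C6 and C8-H8 had to stretch a long way before H6-H8 gave much back, and it expected that cost to dominate the barrier even with an aromatic ring as the payoff. The nitrogen lone pair should help a bit. The remote fluorine atoms should blunt that help only slightly. The forecaster assumed that entropy would contribute little, so the free energy barrier should stay close to the electronic one. The transition state should sit near the middle of the path. The forecaster guessed a length at that point for C8-H8 and another for H6-H8.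

Now we turn to the calculation. Before any energy, fix the setting, unless another is named: free energy (low modes after Grimme, 1 M), ωB97M-V/def2-TZVP//B3LYP-D3(BJ)/def2-SVP, the gas phase, with a barrier measured from the reactant at its lowest located minimum. What does the whole step come to? The calculation arrives at a reaction energy that comes to 0.5 kcal/mol in free energy (low modes after Grimme, 1 M) between the separate, relaxed molecules of the two sides at ωB97M-V/def2-TZVP//B3LYP-D3(BJ)/def2-SVP in the gas phase.

And the climb to the saddle point? The barrier in free energy (low modes after Grimme, 1 M) above the reactant at its lowest located minimum in the gas phase, always with the saddle point and the minima on both sides as optimised at B3LYP-D3(BJ)/def2-SVP, comes to 50.8 kcal/mol at B3LYP-D3(BJ)/def2-SVP, 53.7 kcal/mol at M06-2X/6-311+G(d,p), 53.6 kcal/mol at M06-2X/def2-TZVP, 54.6 kcal/mol at ωB97X-D/def2-SVP and 52.2 kcal/mol at ωB97M-V/def2-TZVP. The blind forecast of 43.0 kcal/mol for the barrier in free energy (low modes after Grimme, 1 M) above the reactant at its lowest located minimum at ωB97M-V/def2-TZVP//B3LYP-D3(BJ)/def2-SVP in the gas phase turned out 9.2 kcal/mol too low.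

Does a continuum medium change that? Going from the gas phase to the SMD (solvation model based on density) continuum model of acetonitrile at B3LYP-D3(BJ)/def2-SVP, in electronic energy, moves the barrier, counted from the reactant at its lowest located minimum, by 0.1 kcal/mol: the two values count as about the same. For the other solvent, going from the gas phase to the SMD (solvation model based on density) continuum model of toluene at B3LYP-D3(BJ)/def2-SVP, in electronic energy, moves the barrier, counted from the reactant at its lowest located minimum, by 0.4 kcal/mol: the two values count as about the same.

Next, look at the geometry, bond by bond. You start from a C8-H8 distance of 1.11 Å at the reactant end of the path. The saddle point has a C8-H8 distance of 1.50 Å at the transition state. The forecast of 1.45 Å for C8-H8 turned out 0.05 Å too short, which counts as a hit.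

What about the other breaking bond? In the reactant you read an H6-C6 distance of 1.11 Å at the reactant end of the path, and the saddle point has an H6-C6 distance of 1.50 Å at the transition state. H6-C6 at the transition state, 1.50 Å, and C8-H8, 1.50 Å, are about the same.

And the new bond? The optimised saddle point has an H6-H8 distance of 1.11 Å at the transition state. The forecast of 1.02 Å for H6-H8 turned out 0.09 Å too short, which counts as a hit. The path finishes with an H6-H8 distance of 0.76 Å at the product end of the path.

How far has each bond come? For this question, by bond order is meant the Wiberg bond order in the IAO basis, by charge the IAO charge, at B3LYP-D3(BJ)/def2-SVP. The saddle point carries H6-H8 with a bond order of 0.40 at the transition state, H6-C6 with a bond order of 0.48 and C8-H8 with a bond order of 0.49. In the ring, you find C7-C5 with a bond order of 1.66, next to C6-C7 with a bond order of 1.22 and C5-C8 with a bond order of 1.22.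

What do the two departing atoms carry? On the first you read 0.13 e on H6 at the reactant end of the path and then -0.01 e on H6 at the transition state. On its partner you read 0.13 e on H8 at the reactant end of the path and then -0.01 e on H8 at the transition state.

Now follow the motion itself. The path runs in one stage, and along the path H6-C6 and C8-H8 change together. Where does the saddle point stand? The three forming and breaking bonds have made 45% of their change in bond order on average at the transition state, and the calculation adds a synchronicity of 0.94 at the transition state. The blind forecast that the transition state would be central holds: this is a central transition state.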